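`CC/[N:2]=[CH:9]/[CH:6]=[CH:4]\[O:8][Si:7](C)(C)C`

N2-Si7 has to be made and O8-Si7 has to be broken in `CC/[N:2]=[CH:9]/[CH:6]=[CH:4]\[O:8][Si:7](C)(C)C>>CC[N:2](/[CH:9]=[CH:6]\[CH:4]=[O:8])[Si:7](C)(C)C`. As drawn, from left to right, this step is a 1,5-shift of a silyl group from oxygen to nitrogen. The reactant, `CC/[N:2]=[CH:9]/[CH:6]=[CH:4]\[O:8][Si:7](C)(C)C`, is an imine and a silyl enol ether in one open chain of five atoms, with N2 at the imine end and O8 at the enol ether end. The product, `CC[N:2](/[CH:9]=[CH:6]\[CH:4]=[O:8])[Si:7](C)(C)C`, is an open chain of the same five atoms, with an aldehyde at the C4 end and a silylated enamine nitrogen at the N2 end. Reactant and product are isomers, and neither carries a formal charge. On the product side the new N2-Si7 bond stands and O8-Si7 is gone. Si7 carries three methyl groups, and N2 carries an ethyl group. In the reactant N2 is an imine nitrogen with two bonded neighbours; in the product it is an amine nitrogen with three. O8 is an ether-type oxygen in the reactant and a carbonyl oxygen in the product. Along the chain, N2-C9 drops to a single bond, C9-C6 rises to a double bond, C6-C4 drops to a single bond, and C4-O8 rises to a double bond. The drawing places C9 and O8 cis across C6-C4 in the reactant, and N2 and C4 cis across C9-C6 in the product. Both reaction energies are taken between the reactant and the product, each at its lowest located minimum, the reactant side's energy being taken off the product side's; throughout this class one molecule becomes another; geometries, harmonic frequencies and energies are all computed at B3LYP-D3(BJ)/def2-SVP in the gas phase. In electronic energy the reaction energy is 0.3 kcal/mol, with zero-point energy 1.4 kcal/mol: this step's correction comes to +1.1 kcal/mol. Zero-point energy is what vibrations hold even at absolute zero; as many molecules leave as entered, and what changes is how stiff the vibrations are. Over all 14,077 computed steps in which one molecule becomes another, whatever their class, none larger than 26 non-hydrogen atoms, the median of the corrections is 0.0 kcal/mol and four in five fall between -0.9 kcal/mol and +1.8 kcal/mol; where no class is known, nothing is added to the electronic reaction energy; keep a margin of 1.8 kcal/mol. Counting this class alone, 66 steps give a median correction of +0.7 kcal/mol, four in five between +0.3 kcal/mol and +1.0 kcal/mol; the step told here stands over that range. On a further step of the class the estimate of the reaction energy with zero-point energy is its electronic reaction energy plus 0.7 kcal/mol, give or take 0.4 kcal/mol, as far as that range reaches from the median; what the margin covers is the correction's spread, not the error of a reaction energy. Worked on this step, the rule by the count of molecules keeps 0.3 kcal/mol; computed: 1.4 kcal/mol; 1.1 kcal/mol apart, inside the count's margin of 1.8 kcal/mol. Worked with the class's median, 0.3 kcal/mol plus 0.7 kcal/mol comes to 1.0 kcal/mol, 0.4 kcal/mol from the computed 1.4 kcal/mol, inside the class's margin of 0.4 kcal/mol; the nearer estimate is the class's; a step beyond the end of the class's range that lies nearer the median can still lie inside the class's margin, which is that range's longer side.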